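Question: for the step `CCc1cccc([C:6]#[N+:9][S-:7])c1.Cl[C:5]#[CH:2]>>CCc1cccc(-[c:6]2[n:9][s:7][c:5](Cl)[cH:2]2)c1`, which bonds change between the labelled atoms, and what barrier does the calculation give for it?

Two bonds have to be made, C6-C2 and S7-C5, and none has to be broken outright. As drawn, from left to right, this step is a 1,3-dipolar cycloaddition of a nitrile sulfide to an alkyne.

The nitrile sulfide `CCc1cccc([C:6]#[N+:9][S-:7])c1` is a chain of three atoms: C6 is joined to N9 by a triple bond, and N9 is joined to S7 by a single bond. The formal positive charge stands on N9 and the formal negative charge on S7. S7 is a terminal atom and bears nothing else. C6 carries a benzene ring as its one further substituent, and that ring has an ethyl group meta to C6.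

The alkyne `Cl[C:5]#[CH:2]` is chloroethyne: C5 and C2 are joined by a triple bond, C5 bears the chlorine and C2 bears the hydrogen.

The pairing as drawn puts C6, the carbon with the benzene ring, onto C2, the alkyne carbon with the hydrogen. S7 goes onto C5, the alkyne carbon with the chlorine. N9 gains no new partner, and the nitrogen-sulfur link stays in place. The two other bonds that change are C6-N9 and C2-C5, each a triple bond as drawn on the left and a ring bond as drawn on the right.

New in the product `CCc1cccc(-[c:6]2[cH:2][c:5](Cl)[s:7][n:9]2)c1` is a five-membered ring of C6, N9, S7, C5 and C2, with both formal charges gone. In it C6 bears the ethylphenyl group, C5 the chlorine and C2 the hydrogen.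

Gas phase, electronic energies, barriers from the separated molecules; the geometries come from B3LYP-D3(BJ)/def2-SVP. Between B3LYP/def2-SVP and B3LYP-D3(BJ)/def2-SVP this step's barrier moves by -6.7 kcal/mol: from 15.2 kcal/mol to 8.5 kcal/mol. Over 298 steps of the class, computed alike, that change has a median of -8.1 kcal/mol; its middle eight tenths run from -10.0 kcal/mol to -6.1 kcal/mol: this step lies inside that span. What to allow for on a next step of this class computed alike: 2.0 kcal/mol around the barrier at B3LYP/def2-SVP with the class's median added, as in eight of ten or more of these steps. This step's own sum, 7.1 kcal/mol, misses its barrier at B3LYP-D3(BJ)/def2-SVP by 1.4 kcal/mol: within the allowance.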